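Look at what sits at the reacting atoms in `C[CH2:9][OH:3].CCC[N:1]=[CH2:2]>>C[CH:9]=[O:3].CCC[NH:1][CH3:2]`. As drawn, from left to right, this step is an uncatalysed transfer of two hydrogens from an alcohol to an imine. In the alcohol `C[CH2:9][OH:3]`, C9 carries a methyl group, O3, H9 and one unnamed hydrogen, and O3 carries H3. In the imine `CCC[N:1]=[CH2:2]`, N1 carries a propyl chain and a double bond to C2, and C2 is a methylene end with two unnamed hydrogens. On the alcohol side, O3-H3 and H9-C9 break; on the imine side, H3-N1 and H9-C2 form. C9-O3 rises to a double bond, which gives the aldehyde `C[CH:9]=[O:3]`. C2-N1 drops to a single bond, which gives the amine `CCC[NH:1][CH3:2]`, in which N1 bears the former H3 and C2 has become a methyl group. The barriers told here are electronic energies, all at B3LYP-D3(BJ)/def2-SVP; barriers are heights above the separated molecules; every structure stays as optimised in the gas phase; a solvent model changes the energy alone. The barrier of this step is 17.3 kcal/mol in the gas phase, 18.2 kcal/mol in a conductor-like polarizable continuum model of toluene; the shift with the change of medium is +0.9 kcal/mol. Among the steps counted for the class, 167 in all, a median shift of +0.8 kcal/mol is found, and a span of +0.4 kcal/mol to +1.1 kcal/mol for eight of ten; this step, itself counted, lies within that span. Where a further step of this class comes in, the estimate of the barrier in the conductor-like model of toluene is the value in the gas phase plus 0.8 kcal/mol; that estimate has a margin of 0.4 kcal/mol, the span's greatest distance from the median; the margin is as wide as the shift scatters in the class and says nothing of a model's accuracy. For the step at hand, 17.3 kcal/mol plus 0.8 kcal/mol gives 18.1 kcal/mol; computed in the conductor-like model of toluene, the barrier is 18.2 kcal/mol, and that leaves 0.1 kcal/mol, inside the margin; with nothing added the gap would be 0.9 kcal/mol. This step's gas-phase barrier is better taken from ωB97M-V/def2-TZVP, which on the same geometries gives 28.1 kcal/mol.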